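What happens, bond by bond, when this diazo compound meets this unsaturated aldehyde?

Start with the groups at the reacting atoms. The diazo compound `C[CH:8]=[N+:9]=[N-:2]` has a methyl group and one hydrogen on C8, and C8 is bonded to N9, which is bonded to the end nitrogen N2. The aldehyde `C/[CH:1]=[CH:7]\C=O` has its double bond between C7 and C1, with the aldehyde group on C7 and a methyl group on C1. The product is `C[C@@H:8]1[N:9]=[N:2][C@@H:1](C)[C@H:7]1C=O`.

As drawn, from left to right, this step is a 1,3-dipolar cycloaddition of a diazo compound to an alkene.

In the diazo compound, N9 carries the formal positive charge and N2 the formal negative charge. C8-C7 forms, joining the diazo carbon to the carbon with the aldehyde group. N2-C1 forms, joining the end nitrogen to the carbon with the methyl group. No bond breaks. C8-N9 drops to a single bond, and C7-C1 drops to a single bond. The product is an uncharged ring of five atoms, C8, N9, N2, C1 and C7, with a double bond between its two nitrogens.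

A reaction energy is the difference between the separate, relaxed molecules of the two sides; both levels are run on one set of geometries, from B3LYP-D3(BJ)/def2-SVP; the energies are electronic, in the gas phase. At B3LYP-D3(BJ)/def2-SVP this step's reaction energy is -31.6 kcal/mol; at ωB97M-V/def2-TZVP it is -39.9 kcal/mol: a shift of -8.3 kcal/mol. For this class (719 counted steps), the shift has its median at -5.9 kcal/mol; -7.4 kcal/mol to -4.4 kcal/mol holds eight of ten; this step, one of those counted, lies under that span. On a further step of the class, take 5.9 kcal/mol off the value at B3LYP-D3(BJ)/def2-SVP, and the result estimates its reaction energy at ωB97M-V/def2-TZVP, allowing 1.5 kcal/mol, as far as that span reaches from the median; the margin is on the shift between the two levels alone, not on how accurate either level is. Applied to this step, the rule turns -31.6 kcal/mol into -37.5 kcal/mol (less 5.9 kcal/mol); the calculation at ωB97M-V/def2-TZVP has -39.9 kcal/mol; the difference, 2.4 kcal/mol, is outside the margin.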